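I start with what the forecaster could see. It had the two drawn structures, the list of bonds that change, and the question. It had no geometry, no energy and no bond order from any calculation. I put myself in the same seat and read the structures.

The reactant is `Clc1ccc([C@@H:5]([C:7]#[CH:9])[O:4][CH:2]=[CH2:3])cc1`. C5 carries the chlorophenyl ring, the ether oxygen O4 and the alkyne carbon C7. On the other side of O4 sits a vinyl group, C2 and then C3. The alkyne ends at C9. The product is `Clc1ccc([CH:5]=[C:7]=[CH:9][CH2:3][CH:2]=[O:4])cc1`. I compare the two. C3-C9 forms. O4-C5 breaks. C2-O4 rises to a double bond and becomes the aldehyde. C5-C7 rises to a double bond. C3-C2 drops to a single bond, and C7-C9 drops from a triple to a double bond. I count the atoms that take part: C3, C2, O4, C5, C7, C9. The reacting atoms form a ring of six at the transition state.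

Now the forecast. The forecaster pictured a sigmatropic shift of the Claisen type through that cyclic arrangement. It reasoned that the linear alkyne would have to bend to bring C9 toward C3, and that this should make the climb more demanding than for an allyl ether. It thought the allene would be less stabilised than a simple alkene, which should push the same way. Against that, the forecaster argued that C5 would take on partial cationic character as O4 leaves, and that the aryl ring should spread it out. It expected the chlorine to disturb this only mildly. It also expected conjugation of the growing allene with the ring to help. The forecaster concluded that the barrier should lie somewhat under the usual figure for uncatalysed rearrangements of this family.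

On geometry, the forecaster thought such rearrangements would be dissociative, with the breaking bond stretched while the forming bond should still be long. It reasoned that the aryl group on C5 would open the geometry further. It assumed both bonds would be about midway in bond order, so it guessed a central transition state.

That is the forecast. Now I go through the calculation, one question at a time. I take the geometry of the saddle point before anything else. I look at the new carbon-carbon contact, and the optimised structure has C3-C9 at 2.44 Å at the transition state. The forecast of 2.25 Å for C3-C9 is 0.19 Å shorter than the calculated value. For scale, I note C3-C9 at 1.51 Å at the product end of the path.

Next the ether bond. It starts as O4-C5 at 1.43 Å at the reactant end of the path. At the saddle point I find O4-C5 at 1.90 Å at the transition state. On this length, the forecast of 1.95 Å for O4-C5 is 0.05 Å longer than the calculated value and counts as a hit.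

How high is the climb? I need a convention: unless something else is named, an energy here is an electronic energy at ωB97X-D/def2-TZVP on geometries from B3LYP-D3(BJ)/def2-SVP in the gas phase, and a barrier is counted from the minimum at the reactant end of the path. I check how the functionals spread, and the barrier in electronic energy above the minimum at the reactant end of the path in the gas phase, always with the saddle point and the minima on both sides as optimised at B3LYP-D3(BJ)/def2-SVP, comes to 22.8 kcal/mol at B3LYP-D3(BJ)/def2-SVP, 22.3 kcal/mol at B3LYP/6-31G(d), 21.1 kcal/mol at B3LYP-D3(BJ)/def2-TZVP, 30.3 kcal/mol at M06-2X/6-31G(d) and 29.0 kcal/mol at ωB97X-D/def2-TZVP. The blind forecast of 28.0 kcal/mol for the barrier in electronic energy above the minimum at the reactant end of the path at ωB97X-D/def2-TZVP//B3LYP-D3(BJ)/def2-SVP in the gas phase lies 1.0 kcal/mol under the calculated value and counts as a hit. The other end of the path shows a reaction energy in electronic energy between the minima at the two ends of the path at ωB97X-D/def2-TZVP//B3LYP-D3(BJ)/def2-SVP in the gas phase that comes to -28.4 kcal/mol.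

What does a solvent model do to the barrier? With the polar medium, going from the gas phase to the SMD (solvation model based on density) continuum model of acetonitrile at B3LYP-D3(BJ)/def2-SVP, in electronic energy, moves the barrier, counted from the reactant at its lowest located minimum, by 0.4 kcal/mol, which counts as about the same. With the aromatic one, going from the gas phase to the SMD (solvation model based on density) continuum model of toluene at B3LYP-D3(BJ)/def2-SVP, in electronic energy, moves the barrier, counted from the reactant at its lowest located minimum, by 0.9 kcal/mol, which counts as about the same.

How far have the two bonds come at the saddle point? A word on definitions: the charges are IAO charges and the bond orders are of Wiberg's kind, in the IAO basis, at B3LYP-D3(BJ)/def2-SVP. For the new bond, C3-C9 stands at 23% of its change in bond order at the transition state. For the ether bond, O4-C5 stands at 53% of its change in bond order. I put both on one scale, and on average the two forming and breaking bonds stand at 38% of their change in bond order. As to where the saddle point lies on the path, the blind forecast that the transition state would be central does not hold: this is an early transition state.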